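Student: What has to happen for this ring to open?

Tutor: Begin with the groups in the step as drawn, `CO[C@@H:1]1[C:7](=O)[CH:8]=[C:5]1c1ccncc1>>CO/[CH:1]=[C:5](\c1ccncc1)[CH:8]=[C:7]=O`. C1 carries a methoxy group and a hydrogen, C7 is the carbonyl carbon, C8 carries a hydrogen, and C5 carries a pyridine ring. The ring as drawn has four carbon atoms. The step drawn here, read from left to right, is an electrocyclic ring opening of a cyclobutenone to a vinylketene.

Reading across the arrow, C7-C1 breaks and the ring opens. C5-C1 rises to a double bond, C7-C8 rises to a double bond, and C8-C5 drops to a single bond. Before we ask how far each of these has moved, a word on terms: the charges are IAO charges and the bond orders are of Wiberg's kind, in the IAO basis, at B3LYP-D3(BJ)/def2-SVP.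

Now the questions. How long is C7-C1 at the saddle point? How far has it gone toward breaking, and where do the other three bonds stand at that point? Does charge gather on either end of the breaking bond? And how high is the climb?

The reactant has C7-C1 at 1.57 Å at the reactant end of the path, and the optimised saddle point has C7-C1 at 2.08 Å at the transition state. The motion across that saddle point appears as a single imaginary frequency of 586i cm-1. The calculation finds C7-C1 with a bond order of 0.41 at the transition state, and C7-C1 has covered 56% of the way to its product bond order. The remaining bonds stand as C7-C8 with a bond order of 1.35, C5-C1 with a bond order of 1.25 and C8-C5 with a bond order of 1.35. This is a central transition state. The path has a single stage.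

Next, the charges at the two ends of the breaking bond. The carbonyl carbon shows C7 with a charge of 0.35 e at the reactant end of the path and C7 with a charge of 0.36 e at the transition state. The methoxy-bearing carbon shows C1 with a charge of 0.04 e at the reactant end of the path and C1 with a charge of -0.01 e at the transition state.

That leaves the energy. For what comes now, unless the sentence names something else, read every energy as electronic energy at ωB97M-V/def2-TZVP on geometries from B3LYP-D3(BJ)/def2-SVP in the gas phase and every barrier as measured from the reactant at its lowest located minimum. The calculation puts the climb at a barrier of 25.2 kcal/mol at ωB97M-V/def2-TZVP//B3LYP-D3(BJ)/def2-SVP in the gas phase, in electronic energy, above the reactant at its lowest located minimum. And with a surrounding medium? The barrier, counted from the reactant at its lowest located minimum, moves by 0.7 kcal/mol on the way from the gas phase into a conductor-like polarizable continuum model of acetonitrile, at B3LYP-D3(BJ)/def2-SVP, in electronic energy: the two values count as about the same. The step closes with a -0.3 kcal/mol reaction energy at ωB97M-V/def2-TZVP//B3LYP-D3(BJ)/def2-SVP in the gas phase, in electronic energy, between the reactant and the product, each at its lowest located minimum.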